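`CC1(C)[C@H]2CC[C@]1(C)[C@@H](NC(=O)CCn1c3ccccc3n[c:5]1[CH:4]1[CH2:2][CH2:6][N:3](S(C)(=O)=O)[CH2:1][CH2:7]1)C2`

Begin at the far end, at the caged bicyclic terpene unit with its three methyl groups. One of its ring carbons holds an amide nitrogen, and the carbonyl leads through a chain of two methylene groups to a ring nitrogen of a benzimidazole. The benzimidazole carbon C5 bonds to C4 of a saturated ring of six atoms, and you follow that ring as C4-C2-C6-N3-C1-C7 and back to C4, with a methylsulfonyl group on N3. What moves here? No bond forms or breaks: this is a piperidine ring moving out of its chair. C5 on C4 is axial in the starting chair, and the path starts from this chair, which need not be the lower one. Behind the energies and structures stands the neural network potential OrbMol v2.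

The forecaster began from a plain saturated ring of this kind, which takes a fair climb to leave its chair and has a twist-boat well above that chair. Two features seemed likely to cut both figures here. The flat aromatic group on C4 stood axial, pressing with its side chain against the axial hydrogens of the ring, and that strain looked partly released as C4 flattened and the ring twisted. N3 looked almost planar, its lone pair drawn toward the sulfonyl group, which made torsion about C6-N3 and N3-C1 cheaper and the transition state somewhat less costly. The amide chain and the terpene unit sat far away and seemed likely just to follow along, and the sulfonyl oxygens might add a little gain near ring hydrogens or the aromatic face. The forecaster therefore committed to a barrier somewhat under the plain ring's and an end form well under the plain twist-boat.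

What did the calculation find? The two minima are a chair and a boat-like form. The measure is gas-phase electronic energy, from the starting minimum, save where noted. The ring climbs over a 6.8 kcal/mol barrier in electronic energy. The path was traced from a single starting conformer. Add heat and entropy and you read 6.7 kcal/mol as the free energy of activation at 298 K (Grimme's treatment of low modes). For the barrier in electronic energy the forecast was 9.0 kcal/mol, 2.2 kcal/mol too high. What about the end point? Counted from the start, the final form is 4.3 kcal/mol higher in electronic energy, and the free energy of the step at 298 K comes to 4.0 kcal/mol. The guess for the end minus the start in electronic energy, 3.5 kcal/mol, ended up 0.8 kcal/mol too low. Note also a barrier of 2.5 kcal/mol in electronic energy for the way back. The potential approximates ωB97M-V/def2-TZVPD. What does the geometry say? The total of the bond angles around N3 is about 350° in the chair, 360° at the saddle point and about 355° in the boat-like form. The total pucker of the ring reads 0.60 Å at the saddle, against 0.56 Å in the chair and 0.73 Å in the boat-like form. The step stops before the other chair, which was left out.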